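The forecaster thought at once of a thermal ene reaction. The structures as drawn are `C=[C:4]=[C:2](N)[CH2:7]N` and `[CH2:8]=[CH:1]C`, and partner A is `C=[C:4]=[C:2](N)[CH2:7]N`, which bears C2, H7, C4 and C7, and partner B is `[CH2:8]=[CH:1]C`, which bears C1 and C8. Read off the drawing, H7 leaves C7 and arrives at C8, the methylene end of partner B. The bond C1-C4 forms between the two molecules. Within partner A, C2-C4 drops to a single bond and C2-C7 rises to a double bond. In partner B, C1-C8 drops to a single bond. The product is `C=[C:4](/[C:2](N)=[CH:7]\N)[CH:1](C)[CH3:8]`, and the reacting atoms C1, C4, C2, C7, H7 and C8 form a ring of six atoms at the transition state.

The forecaster reasoned that the amino group on C7 should weaken the bond to the migrating hydrogen, and that the amino group on C2 should make partner A rich in electrons. It reasoned that partner B, which carries no polarising group, would be a poor acceptor, so that the electronic match of the two would be weak. The forecaster thought that the cumulated double bonds of partner A and the conjugation gained in the product would supply driving force. The barrier was nevertheless expected to stay that of an ene step with an unactivated alkene. For the geometry the forecaster pictured a synchronous ring, in which the new carbon-carbon contact would still be long and the hydrogen would stand about midway between its two carbons. Since bond formation was thought to be partial and the hydrogen transfer about midway, the forecaster concluded that the saddle point would be central.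

Geometry comes before energy. The optimised saddle point has a C1-C4 distance of 2.14 Å at the transition state, against a C1-C4 distance of 1.53 Å at the product end of the path. On this carbon-carbon contact, the blind forecast of 2.20 Å for C1-C4 at the transition state came out 0.06 Å too long, which counts as a hit. The hydrogen that migrates starts from a C7-H7 distance of 1.10 Å at the reactant end of the path, and the calculation finds a C7-H7 distance of 1.25 Å at the transition state. The forecast of 1.35 Å for C7-H7 came out 0.10 Å too long, which counts as a hit. On the receiving side stands a C8-H7 distance of 1.57 Å. The hydrogen thus stands nearer to C7 than the forecaster had pictured in placing it about midway.

How far the bonds have come is a matter of bond orders; by bond order is meant the Wiberg bond order in the IAO basis, by charge the IAO charge, at B3LYP-D3(BJ)/def2-SVP. In these terms C1-C4 stands at 42% of its change in bond order at the transition state, C7-H7 stands at 36% of its change in bond order and C8-H7 stands at 32% of its change in bond order. Across these bonds, on average the three forming and breaking bonds stand at 37% of their change in bond order. As to where the saddle point lies along the path, the blind forecast that the transition state would be central does not hold: the saddle point is early.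

Charge passes between the molecules: partner A has given up 0.10 e of charge at the transition state. The frontier orbitals point the same way, in that the gap from the HOMO of partner A to the LUMO of partner B at B3LYP-D3(BJ)/def2-SVP, 6.0 eV, is smaller than the gap from the HOMO of partner B to the LUMO of partner A at B3LYP-D3(BJ)/def2-SVP, 7.2 eV.

There remains the height of the climb. By convention, barriers are counted from the complex of the two partners; unless something else is named they are given in electronic energy, in the gas phase, at ωB97M-V/def2-TZVP//B3LYP-D3(BJ)/def2-SVP. The end points of the path are separated by a reaction energy of -38.0 kcal/mol in electronic energy between the minima at the two ends of the path at ωB97M-V/def2-TZVP//B3LYP-D3(BJ)/def2-SVP in the gas phase. A second functional on the same structures yields a barrier in electronic energy above the complex of the two partners at M06-2X/def2-TZVP//B3LYP-D3(BJ)/def2-SVP in the gas phase that comes to 36.8 kcal/mol. The reference calculation arrives at a barrier in electronic energy above the complex of the two partners at ωB97M-V/def2-TZVP//B3LYP-D3(BJ)/def2-SVP in the gas phase that comes to 36.9 kcal/mol. For this quantity, the blind forecast of 32.0 kcal/mol for the barrier in electronic energy above the complex of the two partners at ωB97M-V/def2-TZVP//B3LYP-D3(BJ)/def2-SVP in the gas phase came out 4.9 kcal/mol too low.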